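`O=[C:6]1[O:7][CH2:5][C@H:8]1c1ccccn1>>O=[C:6]=[CH:8]c1ccccn1.[O:7]=[CH2:5]`

`C[C@@H:8]1[CH2:5][O:7][C:6]1=O>>C[CH:8]=[C:6]=O.[CH2:5]=[O:7]`

The pair shown is made of two reactions of a single class: from left to right as drawn, a [2+2] cycloreversion of a beta-lactone to a ketene and a carbonyl compound each time.

One thing differs between the two drawings, and it's the group on C8: a 2-pyridyl group in the 2-pyridyl member, a methyl group in the methyl member. Left-hand side, for each member: one molecule, with a four-membered ring. Going round that ring: C5, O7, C6, C8, and back to C5. C6 carries a carbonyl oxygen outside the ring; C8 carries one hydrogen and the varied group. Right-hand side, for each member: two separate molecules, a ketene containing C6 and C8, and a carbonyl compound containing C5 and O7. The bond changes are identical in both members, so I'll note them once. C8-C5 breaks. O7-C6 breaks. C8-C6 rises to a double bond. C5-O7 rises to a double bond. Now the position of the varied group. On the left it is bonded directly to C8, a ring atom and one of the atoms whose bonds change. On the right it is still bonded directly to C8, now the ketene carbon with the hydrogen on it. The carbonyl compound of C5 and O7 carries none of the group.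

A reaction energy is, for both members, the difference between the separate, relaxed molecules of the two sides, left-hand side subtracted from right-hand side; a difference of 1.0 kcal/mol or less is too close to call; above that, the lower reaction energy is the more negative or less positive one; what is compared throughout is the electronic reaction energy at B3LYP-D3(BJ)/def2-SVP; the structures of reactants and products were optimised once, in the gas phase, and both media use them.

The reaction energies in the gas phase are 32.2 kcal/mol (the 2-pyridyl member) and 37.7 kcal/mol (the methyl member); the 2-pyridyl member's reaction energy is the lower of the two, by 5.5 kcal/mol.

For the reaction energy in a conductor-like polarizable continuum model of toluene the calculation returns 32.1 kcal/mol for the 2-pyridyl member and 38.2 kcal/mol for the methyl member: a difference of 6.1 kcal/mol, and the 2-pyridyl member lies lower.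

The difference, the methyl member's reaction energy less the 2-pyridyl member's, is itself a reaction energy: that of a formal exchange, the methyl member's reaction run forwards and the 2-pyridyl member's run backwards.

The 2-pyridyl member's reaction energy shifts by -0.1 kcal/mol between the gas phase and the conductor-like model of toluene; the methyl member's shifts by +0.5 kcal/mol; with its sign, the difference is +5.5 kcal/mol before and +6.1 kcal/mol after the change, 0.6 kcal/mol apart.

For 170 pairs from 138 reactions of the class, a pair's difference changes by a median of 0.2 kcal/mol, against 0.2 kcal/mol for a reaction energy alone, both as sizes; in eight pairs out of ten the change is 0.5 kcal/mol or less; a lower member can be named in the gas phase in 136 pairs: in the conductor-like model of toluene the same member is lower in 135, the other in none, and the call is too close in 1; this pair is part of that count.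

For a pair of the class that was not counted, estimate the difference in the conductor-like model of toluene by the one in the gas phase; eight times out of ten the two lie within 0.5 kcal/mol; in 135 of the 136 ranked pairs the lower member stays the same; for a single reaction energy the median shift, 0.2 kcal/mol, is not above the 0.2 kcal/mol by which a difference changes; what is measured is the change of medium, not the error of the continuum model.

For this pair the rule is off by 0.6 kcal/mol, a miss outside the 0.5 kcal/mol that covers eight pairs in ten; the ranking is the same both times: the 2-pyridyl member lies lower in the gas phase and in the conductor-like model of toluene.

How often such an estimate holds was counted on some computed cases of the class; for further cases it may hold less often.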